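`COC(=O)C[NH2+:3][BH3-:8].C[N:9]=[CH2:4]`

On the nitrogen N3 of the left-hand molecule sit the hydrogen H3, the boron B8 and a methylene group that carries a methyl ester; B8 holds H8 and two other hydrogens, and N3 and B8 are drawn with opposite formal charges. In the partner, N9 bears a methyl group and is joined by a double bond to the methylene carbon C4. The whole change is drawn as `COC(=O)C[NH2+:3][BH3-:8].C[N:9]=[CH2:4]>>COC(=O)C[NH:3][BH2:8].C[NH:9][CH3:4]`. As drawn, from left to right, this step is a transfer of two hydrogens from an amine borane to an imine. H3 passes from N3 to N9, and H8 passes from B8 to C4. So H3-N9 and H8-C4 form, H3-N3 and B8-H8 break, and C4-N9 drops to a single bond. The products carry no formal charges: `[BH2:8][NH:3]CC(=O)OC` keeps N3 joined to B8, and `C[NH:9][CH3:4]` has N9 flanked by two methyl groups.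

How high is the saddle point that links these two ends, and how far does that figure move with the kind of energy, the level of theory and the medium? A starting convention is needed. Energies are given in electronic energy at ωB97M-V/def2-TZVP//B3LYP-D3(BJ)/def2-SVP in the gas phase and a barrier is counted from the separated molecules, unless something else is named. The calculation finds a barrier of 13.5 kcal/mol above the separated molecules, in electronic energy at ωB97M-V/def2-TZVP//B3LYP-D3(BJ)/def2-SVP in the gas phase.

Zero-point energy is the vibrational energy that a molecule retains even in its lowest vibrational state. Including it, the step has a barrier of 11.8 kcal/mol above the separated molecules, in electronic energy with zero-point energy at ωB97M-V/def2-TZVP//B3LYP-D3(BJ)/def2-SVP in the gas phase. Enthalpy comes next, with a barrier of 11.2 kcal/mol above the separated molecules, in enthalpy at ωB97M-V/def2-TZVP//B3LYP-D3(BJ)/def2-SVP in the gas phase. The step then shows a barrier of 23.7 kcal/mol above the separated molecules, in free energy (harmonic, 1 atm) at ωB97M-V/def2-TZVP//B3LYP-D3(BJ)/def2-SVP in the gas phase. A separate treatment of the low modes brings a barrier of 24.3 kcal/mol above the separated molecules, in free energy (low modes after Grimme, 1 atm) at ωB97M-V/def2-TZVP//B3LYP-D3(BJ)/def2-SVP in the gas phase. A change of standard state brings a barrier of 21.8 kcal/mol above the separated molecules, in free energy (harmonic, 1 M) at ωB97M-V/def2-TZVP//B3LYP-D3(BJ)/def2-SVP in the gas phase. With both choices made, the step has a barrier of 22.4 kcal/mol above the separated molecules, in free energy (low modes after Grimme, 1 M) at ωB97M-V/def2-TZVP//B3LYP-D3(BJ)/def2-SVP in the gas phase.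

The geometries can stay fixed while the level of theory changes: the barrier in electronic energy above the separated molecules in the gas phase, always with the saddle point and the minima on both sides as optimised at B3LYP-D3(BJ)/def2-SVP, comes to 5.2 kcal/mol at B3LYP-D3(BJ)/def2-SVP, 7.9 kcal/mol at B3LYP-D3(BJ)/6-31G(d), 6.4 kcal/mol at PBE0-D3(BJ)/def2-TZVP, 12.0 kcal/mol at ωB97X-D/def2-TZVP and 13.5 kcal/mol at ωB97M-V/def2-TZVP. Set against the level of the geometry itself, the comparisons run as follows. From B3LYP-D3(BJ)/def2-SVP to B3LYP-D3(BJ)/6-31G(d)//B3LYP-D3(BJ)/def2-SVP the barrier, counted from the separated molecules, rises by 2.7 kcal/mol; both barriers are in electronic energy in the gas phase. Next, from B3LYP-D3(BJ)/def2-SVP to PBE0-D3(BJ)/def2-TZVP//B3LYP-D3(BJ)/def2-SVP the barrier, counted from the separated molecules, rises by 1.2 kcal/mol; both barriers are in electronic energy in the gas phase. Finally, from B3LYP-D3(BJ)/def2-SVP to ωB97X-D/def2-TZVP//B3LYP-D3(BJ)/def2-SVP the barrier, counted from the separated molecules, rises by 6.8 kcal/mol; both barriers are in electronic energy in the gas phase.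

The medium comes last. Going from the gas phase to a conductor-like polarizable continuum model of toluene at B3LYP-D3(BJ)/def2-SVP, in electronic energy, raises the barrier, counted from the separated molecules, by 4.4 kcal/mol, and going from the gas phase to the SMD (solvation model based on density) continuum model of toluene at B3LYP-D3(BJ)/def2-SVP, in electronic energy, raises the barrier, counted from the separated molecules, by 3.6 kcal/mol. For the second solvent, going from the gas phase to a conductor-like polarizable continuum model of acetonitrile at B3LYP-D3(BJ)/def2-SVP, in electronic energy, raises the barrier, counted from the separated molecules, by 7.8 kcal/mol, and going from the gas phase to the SMD (solvation model based on density) continuum model of acetonitrile at B3LYP-D3(BJ)/def2-SVP, in electronic energy, raises the barrier, counted from the separated molecules, by 7.9 kcal/mol.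

Where does the step lead? The path has a reaction energy that comes to -21.2 kcal/mol between the minima at the two ends of the path, in electronic energy at B3LYP-D3(BJ)/def2-SVP in the gas phase. The calculation also finds a reaction energy that comes to -23.0 kcal/mol between the minima at the two ends of the path, in electronic energy at ωB97M-V/def2-TZVP//B3LYP-D3(BJ)/def2-SVP in the gas phase.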